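`C[C:6](C)(C(=O)C(F)(F)F)[C:7](=O)[N:2]=[N+:8]=[N-:9]>>C[C:6](C)(C(=O)C(F)(F)F)[N:2]=[C:7]=O.[N:8]#[N:9]`

`C[C:6](C)(Br)[C:7](=O)[N:2]=[N+:8]=[N-:9]>>C[C:6](C)(Br)[N:2]=[C:7]=O.[N:8]#[N:9]`

The pair shown is made of two reactions of a single class: from left to right as drawn, a Curtius rearrangement each time.

The single change between the two reactions is the group on C6: a trifluoroacetyl group in the trifluoroacetyl member, a bromine atom in the bromo member. On the left-hand side of each reaction stands one molecule, an acyl azide, in which C6 is bonded to the carbonyl carbon C7, and C7 carries the azide chain of N2, N8 and N9. On the right-hand side stand two molecules: an isocyanate, with C6 bonded to N2 and N2 bonded to C7, and molecular nitrogen, built from N8 and N9. The bond changes are the same for both members. C6-N2 is a new bond of the right-hand side, while C6-C7 and N2-N8 are gone. C7-N2, drawn single on the left-hand side, rises to a double bond. N8-N9, drawn double on the left-hand side, is a triple bond on the right-hand side. The changed group is attached directly to C6 on both sides of each reaction, the trifluoroacetyl group through its ketone carbon. It therefore stands on an atom whose bonds change.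

Both reaction energies are defined alike: the difference between the separate, relaxed molecules of the two sides, with the left-hand side subtracted; structures are not part of the comparison: reactants and products are those optimised at B3LYP-D3(BJ)/def2-SVP for both levels; only the level changes; the reaction energies stay electronic and in the gas phase; which member has the lower, that is the more negative, reaction energy is said only for differences above 1.0 kcal/mol. The reaction energies at B3LYP-D3(BJ)/def2-SVP are -44.2 kcal/mol (the trifluoroacetyl member) and -46.3 kcal/mol (the bromo member): the bromo member is lower in reaction energy by 2.1 kcal/mol. Taken at B3LYP-D3(BJ)/def2-TZVP, the reaction energy is -49.7 kcal/mol in the trifluoroacetyl member's case and -51.7 kcal/mol in the bromo member's; the two differ by 2.0 kcal/mol, with the bromo member the lower. Run the bromo member's reaction forwards and the trifluoroacetyl member's backwards, on paper: the energy of that exchange is the bromo member's reaction energy less the trifluoroacetyl member's. Putting B3LYP-D3(BJ)/def2-TZVP in place of B3LYP-D3(BJ)/def2-SVP shifts the trifluoroacetyl member's reaction energy by -5.5 kcal/mol and the bromo member's by -5.4 kcal/mol; with its sign, the difference is -2.1 kcal/mol before and -2.0 kcal/mol after the change, 0.1 kcal/mol apart. In this class, where 297 pairs of 203 reactions are counted, a pair's difference changes by a median of 0.2 kcal/mol, against 4.9 kcal/mol for a reaction energy alone, both as sizes; in eight pairs out of ten the change is 0.5 kcal/mol or less; for the 148 pairs that can be ranked at B3LYP-D3(BJ)/def2-SVP, the ranking at B3LYP-D3(BJ)/def2-TZVP is the same in 136, reversed in none and too close to call in 12; that count includes this pair. Given a further pair from this class, take the difference at B3LYP-D3(BJ)/def2-TZVP to be its value at B3LYP-D3(BJ)/def2-SVP: within 0.5 kcal/mol of that value eight times out of ten; of the 148 ranked pairs the ranking survives in 136; one reaction energy alone shifts by 4.9 kcal/mol in the median, at least double the 0.2 kcal/mol of a difference; the 0.5 kcal/mol reflects how the differences scatter, not how accurate either level is. In this pair the difference changes by 0.1 kcal/mol, within the rule's 0.5 kcal/mol; the ranking is the same both times: the bromo member lies lower at B3LYP-D3(BJ)/def2-SVP and at B3LYP-D3(BJ)/def2-TZVP.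

How often such an estimate holds was counted on some computed cases of the class; for further cases it may hold less often.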